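`[H]/N=[C:7]([C:8](C)=[CH:6][CH3:3])\[CH:5]=N\[H]`

Six atoms carry the change, and at the saddle point they form a ring of six: H3, C3, C6, C8, C7 and C5. The reactant is `[H]/N=C(\C=N\[H])C(C)=CC`, written with labels as `[H]/N=[C:7]([C:8](C)=[CH:6][CH3:3])\[CH:5]=N\[H]`.

Which bonds are made and which are given up? H3 sits on the methyl carbon C3 at one end of the chain, and the imine carbon C5 hangs on C7 at the other end. C5-H3 forms, C3-H3 breaks and C7-C5 breaks. C5 then leaves with the former H3 as the small imine `C=N`.

What happens to the carbon chain that stays? C3-C6 rises to a double bond, C8-C6 drops to a single bond, and C7-C8 rises to a double bond. The fragment left over is `[CH2:3]=[CH:6][C:8](C)=[C:7]=N`, in which C7 holds two double bonds, one to C8 and one to its nitrogen.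

Where were the structures found? The saddle point and the minima on both sides of it were optimised at B3LYP-D3(BJ)/def2-SVP; each of the other levels is a single point on those structures. Two questions are open. How high is the barrier at the geometry's own level? By how much does the number move when the level is changed?

An energy needs a convention, and here what follows is electronic energy at B3LYP-D3(BJ)/def2-SVP in the gas phase wherever nothing else is named, with each barrier counted from the minimum at the reactant end of the path.

For the climb to the six-membered ring of reacting atoms, the optimisation yields a barrier of 63.5 kcal/mol in electronic energy above the minimum at the reactant end of the path at B3LYP-D3(BJ)/def2-SVP in the gas phase.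

What comes out when the dispersion term is left off? The single points return a barrier of 64.3 kcal/mol in electronic energy above the minimum at the reactant end of the path at B3LYP/def2-SVP//B3LYP-D3(BJ)/def2-SVP in the gas phase.

What does the third level say of the same climb? It puts the saddle point at a barrier of 71.3 kcal/mol in electronic energy above the minimum at the reactant end of the path at ωB97M-V/def2-TZVP//B3LYP-D3(BJ)/def2-SVP in the gas phase.

Where do the products lie? The geometry's own level has a reaction energy of 28.4 kcal/mol in electronic energy between the minima at the two ends of the path at B3LYP-D3(BJ)/def2-SVP in the gas phase. Next stands a reaction energy of 26.5 kcal/mol in electronic energy between the minima at the two ends of the path at B3LYP/def2-SVP//B3LYP-D3(BJ)/def2-SVP in the gas phase. The third value is a reaction energy of 30.1 kcal/mol in electronic energy between the minima at the two ends of the path at ωB97M-V/def2-TZVP//B3LYP-D3(BJ)/def2-SVP in the gas phase.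

Now the shifts of the barrier, in the same order of levels. Set against B3LYP-D3(BJ)/def2-SVP, B3LYP/def2-SVP//B3LYP-D3(BJ)/def2-SVP moves the barrier, counted from the minimum at the reactant end of the path, by 0.8 kcal/mol, which counts as about the same, both in electronic energy in the gas phase. Set against B3LYP-D3(BJ)/def2-SVP, ωB97M-V/def2-TZVP//B3LYP-D3(BJ)/def2-SVP raises the barrier, counted from the minimum at the reactant end of the path, by 7.8 kcal/mol, both in electronic energy in the gas phase.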